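I look at the reactant before anything else. It is `CC1(C)[N:4]([CH3:6])[CH2:5]1`, a three-membered ring made of one nitrogen and two carbons. N4 carries a methyl group, whose carbon is C6. One ring carbon holds two methyl groups and has no hydrogen of its own. The other ring carbon, C5, is a methylene group bonded directly to N4. So the reacting atoms sit close by one another: C5 and C6 are both neighbours of N4, and the carbon with the two methyl groups stands next to C5 and N4 but takes no part.

Now the fork. In channel 1 the drawn reaction is `CC1(C)[N:4]([CH3:6])[CH2:5]1>>CC1(C)[N+:4]([CH2-:6])=[CH:5]1.[H][H]`. C6-H6 breaks. C5-H5a breaks. H6-H5a forms, and dihydrogen sits beside a ring that is drawn with a positive N4, a double bond to C5 and a negative C6. In channel 2 the drawn reaction is `CC1(C)[N:4](C)[CH2:5]1>>CC1(C)[NH+:4](C)[CH-:5]1`. C5-H5b breaks and N4-H5b forms. The product is one molecule, with a positive N4 that bears a hydrogen and a negative C5 beside it.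

What would one say from the drawings alone? The forecaster reasoned that channel 2 moves one hydrogen between two bonded atoms. It thought that the positive nitrogen next to the carbanion would steady both the saddle point and the product by electrostatics. It reasoned that the lone pair on the nitrogen should be available to take up the hydrogen. For channel 1 the forecaster argued that two strong bonds to hydrogen would have to break, and mistakenly held that the new bond between the hydrogens should give little back, when in fact it is about as strong as either bond that breaks. The forecaster pictured a product that would carry a double bond inside the small ring on top of its separated charges. The forecaster expected that channel 2 would have the clearly lower barrier.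

I need a convention before I name an energy: unless something else is named, an energy here is an electronic energy at ωB97X-D3/def2-TZVP in the gas phase, and a barrier is counted from the reactant as the data set optimised it. The energies at ωB97X-D3/def2-TZVP are those of the data set of Grambow, Pattanaik and Green; the set checked for each saddle point that the motion of the imaginary mode fits the bonds that change and reports no path followed down from any of them; bond orders, charges and any energy named at B3LYP-D3(BJ)/def2-SVP are ours, on the data set's geometries. On which of the two barriers stands below the other, the blind forecast that channel 2 would have the lower barrier holds: the barrier in electronic energy at ωB97X-D3/def2-TZVP in the gas phase (above the reactant as the data set optimised it) on channel 1, 90.3 kcal/mol, is higher than that on channel 2, 68.7 kcal/mol. For the size of the difference, the blind forecast of 35.0 kcal/mol for the gap by which channel 2 would lie below the other, both barriers taken in electronic energy at ωB97X-D3/def2-TZVP in the gas phase (above the reactant as the data set optimised it), came out 13.4 kcal/mol too large.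

Next I go to each saddle point in turn. I want lengths and shares of change, and for the shares I note that the bond orders are of Wiberg's kind, in the IAO basis, at B3LYP-D3(BJ)/def2-SVP on the data set's geometries. The saddle point of channel 1 shows H6-H5a at 0.88 Å and C6-H6 at 1.85 Å and C5-H5a at 1.68 Å at the transition state of channel 1. I set the two breaking bonds side by side: C5-H5a at the transition state of channel 1, 1.68 Å, is shorter than C6-H6, 1.85 Å. How far has each bond come? C6-H6 stands at 73% of its change in bond order at the transition state of channel 1, and C5-H5a stands at 69% of its change in bond order. For the new bond, H6-H5a stands at 67% of its change in bond order. I check the pairs: at the transition state of channel 1, C6-H6 and C5-H5a are about equally far along, and at the transition state of channel 1, C5-H5a and H6-H5a are about equally far along.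

I turn to channel 2. Its saddle point has N4-H5b at 1.14 Å and C5-H5b at 1.39 Å at the transition state of channel 2. In shares of change, N4-H5b stands at 60% of its change in bond order, and C5-H5b stands at 63% of its change in bond order.

Where do the two saddle points stand between their two sides? The transition state is late in both channels.

I look at the product sides as well. The reaction energy in electronic energy at ωB97X-D3/def2-TZVP in the gas phase (between the two sides as the data set optimised them) on channel 1, 75.8 kcal/mol, is higher than that on channel 2, 50.7 kcal/mol.

What can I say of the outcome? I have two barriers from one reactant, and the barrier in electronic energy at ωB97X-D3/def2-TZVP in the gas phase (above the reactant as the data set optimised it) of channel 2 lies 21.6 kcal/mol below that of channel 1. No winner is named among these channels: the data set holds further channels from this reactant that are not told here.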